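`CC(=O)[CH:8]=[N+:3]=[N-:4].C[C:2](C)=[CH:6]C1CC1`

We start with what the drawing gives us. C8 carries an acetyl group and one hydrogen, and it is bonded to N3, with N4 at the end of the chain. Across from it stands the alkene: C2 carries two methyl groups, and C6 carries one hydrogen and a cyclopropyl ring. Here is the step on the board: `CC(=O)[CH:8]=[N+:3]=[N-:4].C[C:2](C)=[CH:6]C1CC1>>CC(=O)[C@H:8]1[N:3]=[N:4][C:2](C)(C)[C@H:6]1C1CC1`.

The step drawn here, read from left to right, is a 1,3-dipolar cycloaddition of a diazo compound to an alkene.

Reading the two sides, we see that C8-C6 forms and N4-C2 forms. The product as drawn holds a ring of five atoms: C8, N3, N4, C2 and C6.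

How high should the climb be? The forecaster reasoned that the acetyl group would leave C8 poor in electrons. It reasoned that the two methyl groups and the cyclopropyl ring would make the alkene a better donor. It thought the substituents on the alkene would stand in the way of both ends of the dipole. The forecaster reasoned that the reaction should run downhill because two pi bonds would become two new single bonds. It expected the loss of conjugation between the acetyl and diazo groups to temper the energy released.

Now we need a convention for the board: unless something else is named, barriers are counted from the separated molecules and given in electronic energy, in the gas phase, at ωB97M-V/def2-TZVP//B3LYP-D3(BJ)/def2-SVP. The calculation places the saddle point at a barrier of 21.0 kcal/mol in electronic energy above the separated molecules at ωB97M-V/def2-TZVP//B3LYP-D3(BJ)/def2-SVP in the gas phase. On the height of that saddle point, the blind forecast of 19.0 kcal/mol for the barrier in electronic energy above the separated molecules at ωB97M-V/def2-TZVP//B3LYP-D3(BJ)/def2-SVP in the gas phase lies 2.0 kcal/mol under the calculated value and counts as a hit.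

Let us change the kind of energy. Zero-point energy is the vibrational energy that a molecule keeps even at the bottom of its potential well. With that term included, we write down a barrier of 22.1 kcal/mol in electronic energy with zero-point energy above the separated molecules at ωB97M-V/def2-TZVP//B3LYP-D3(BJ)/def2-SVP in the gas phase. Enthalpy brings a barrier of 21.6 kcal/mol in enthalpy above the separated molecules at ωB97M-V/def2-TZVP//B3LYP-D3(BJ)/def2-SVP in the gas phase. Free energy comes next, with a barrier of 35.4 kcal/mol in free energy (harmonic, 1 atm) above the separated molecules at ωB97M-V/def2-TZVP//B3LYP-D3(BJ)/def2-SVP in the gas phase. The treatment of low modes brings a barrier of 36.0 kcal/mol in free energy (low modes after Grimme, 1 atm) above the separated molecules at ωB97M-V/def2-TZVP//B3LYP-D3(BJ)/def2-SVP in the gas phase. The standard state then takes us to a barrier of 34.1 kcal/mol in free energy (low modes after Grimme, 1 M) above the separated molecules at ωB97M-V/def2-TZVP//B3LYP-D3(BJ)/def2-SVP in the gas phase.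

We keep the structures now and change the method: on the geometries optimised at B3LYP-D3(BJ)/def2-SVP, the saddle point's and those of the minima on both sides, the barrier in electronic energy above the separated molecules in the gas phase comes to 16.7 kcal/mol at B3LYP-D3(BJ)/def2-SVP, 19.8 kcal/mol at M06-2X/6-311+G(d,p), 16.6 kcal/mol at PBE0-D3(BJ)/def2-SVP, 20.6 kcal/mol at ωB97X-D/6-311+G(d,p) and 21.0 kcal/mol at ωB97M-V/def2-TZVP.

We can also put a continuum around the molecules: the barrier, counted from the separated molecules, rises by 1.7 kcal/mol on the way from the gas phase into the SMD (solvation model based on density) continuum model of acetonitrile, at B3LYP-D3(BJ)/def2-SVP, in electronic energy. Now we change the solvent: the barrier, counted from the separated molecules, rises by 1.5 kcal/mol on the way from the gas phase into the SMD (solvation model based on density) continuum model of toluene, at B3LYP-D3(BJ)/def2-SVP, in electronic energy.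

Where does the step lead? The path ends with a -26.5 kcal/mol reaction energy in electronic energy between the minima at the two ends of the path at ωB97M-V/def2-TZVP//B3LYP-D3(BJ)/def2-SVP in the gas phase. The separated molecules give a -31.6 kcal/mol reaction energy in electronic energy between the separate, relaxed molecules of the two sides at ωB97M-V/def2-TZVP//B3LYP-D3(BJ)/def2-SVP in the gas phase. The blind forecast of -31.0 kcal/mol for the reaction energy in electronic energy between the separate, relaxed molecules of the two sides at ωB97M-V/def2-TZVP//B3LYP-D3(BJ)/def2-SVP in the gas phase lies 0.6 kcal/mol over the calculated value and counts as a hit.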